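The bonds to make and break come straight off the labels of `CC(C)(C)O[C:2]1=[CH:3][CH2:4][N:1]=[N:7][C@H:6]1C>>CC(C)(C)O/[C:2](=[CH:6]\C)[CH:3]=[CH2:4].[N:7]#[N:1]`: C6-N7 and C4-N1 break, and no two atoms that start apart end up joined. The starting material is a six-membered ring holding two neighbouring nitrogens joined by a double bond, plus one carbon-carbon double bond. Now for what hangs on that ring. C4, on the N1 side, is a plain methylene. C6, on the N7 side, carries a methyl group and one hydrogen and is a stereocentre. C6 stands next to C2, the ring carbon that carries a tert-butoxy group through its oxygen, and C2 is double-bonded to C3, which carries one hydrogen and links on to C4. When the ring opens, N1-N7 becomes the triple bond of a free molecule of dinitrogen, and an open-chain diene stays behind: C6-C2 rises to a double bond, C3-C4 rises to a double bond, and C2-C3 drops to a single bond between them. C4 now ends the chain, and C6 sits on a stereogenic double bond.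

A card (the numbers of one class's reactions, counted together) of this reaction's class rests on 48 reactions that we have computed ourselves; each is, as drawn, a retro-Diels-Alder loss of dinitrogen from a 3,6-dihydropyridazine to a diene; they all start from a 3,6-dihydropyridazine with groups beside nitrogen and on the double bond; the card takes, of each reaction, the path that forms the new stereogenic double bond in the (Z) form. Electronic energies throughout, at ωB97M-V/def2-TZVP//B3LYP-D3(BJ)/def2-SVP in the gas phase; barriers are measured from the minimum at the reactant end of the path. 14.0 kcal/mol is the card's median barrier, and 11.0 kcal/mol to 16.7 kcal/mol holds eight of ten of its barriers. On its own members, one left out at a time, the card's estimate errs by 2.1 kcal/mol on the mean and stays within two kcal/mol for 40% of them. For this reaction, left out of the count, the card says 14.0 kcal/mol. The barrier that the calculation finds for this reaction is 13.6 kcal/mol. That lies inside the span of the card's middle eight tenths. 0.4 kcal/mol too high: so the estimate came out, a miss smaller than the card's mean error of 2.1 kcal/mol. The two breaking bonds go by length on the card: the shorter of each reaction with the shorter ones, the longer with the longer; at the saddle point, the shorter breaking bond (C4-N1 here) measures 1.71 Å to 1.84 Å in eight of ten of the card's reactions, 1.80 Å by the card's estimate and 1.80 Å in the calculation; the longer breaking bond (C6-N7 here) measures 1.85 Å to 1.97 Å in eight of ten of the card's reactions, 1.88 Å by the card's estimate and 1.87 Å in the calculation.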